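In `C/[N+:9]([CH2-:4])=[CH:7]/[C:3](C)=O.CO[CH:5]=[CH2:1]>>CO[C@@H:5]1[CH2:4][N:9](C)[C@H:7]([C:3](C)=O)[CH2:1]1`, the bonds to be made are C7-C1 and C4-C5, and none is drawn as breaking, while C1-C5 and C7-N9 each drop to a single bond. As drawn, from left to right, this step is a 1,3-dipolar cycloaddition of an azomethine ylide to an alkene. The dipole `[CH2-:4]/[N+:9](C)=[CH:7]\[C:3](C)=O` carries a formal positive charge on N9, which bears a methyl group, and a formal negative charge on the methylene end C4; its other end, C7, holds the acetyl group through C3. The alkene `[CH2:1]=[CH:5]OC` has its methoxy group on C5, and C1 is its methylene end. C7 is joined to C1 and C4 to C5, so a five-membered ring closes in `CO[C@H:5]1[CH2:1][C@@H:7]([C:3](C)=O)[N:9](C)[CH2:4]1`, with N9 in the ring, the methoxy group on C5 and the acetyl group on C7. The saddle point of this step is exo, with the acetyl carbonyl group s-cis to the reacting double bond beside it. It and the minima on both sides were optimised at B3LYP-D3(BJ)/def2-SVP; every other level named here is a single point on those geometries. How high is the barrier, what reaction energy comes with it, and how far do these numbers differ from level to level?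

The level is B3LYP-D3(BJ)/def2-SVP in the gas phase, the energies are given in electronic energy and a barrier is counted from the separated molecules, unless something else is named. The calculation arrives at a barrier of 5.2 kcal/mol at B3LYP-D3(BJ)/def2-SVP in the gas phase, in electronic energy, above the separated molecules. The whole step carries a -48.5 kcal/mol reaction energy at B3LYP-D3(BJ)/def2-SVP in the gas phase, in electronic energy, between the separate, relaxed molecules of the two sides. The next level keeps the basis set and leaves out the dispersion term: B3LYP/def2-SVP. On those geometries it yields a barrier of 14.6 kcal/mol at B3LYP/def2-SVP//B3LYP-D3(BJ)/def2-SVP in the gas phase, in electronic energy, above the separated molecules. For the two sides, the same geometries have a -40.0 kcal/mol reaction energy at B3LYP/def2-SVP//B3LYP-D3(BJ)/def2-SVP in the gas phase, in electronic energy, between the separate, relaxed molecules of the two sides. At B3LYP-D3(BJ)/def2-SVP, in electronic energy, the D3(BJ) dispersion term lowers the barrier, counted from the separated molecules, by 9.4 kcal/mol.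

Another functional with another basis set comes next, M06-2X/6-31G(d). On the same geometries it yields a barrier of 5.3 kcal/mol at M06-2X/6-31G(d)//B3LYP-D3(BJ)/def2-SVP in the gas phase, in electronic energy, above the separated molecules. Beside it stands a -58.7 kcal/mol reaction energy at M06-2X/6-31G(d)//B3LYP-D3(BJ)/def2-SVP in the gas phase, in electronic energy, between the separate, relaxed molecules of the two sides. Set against B3LYP-D3(BJ)/def2-SVP, M06-2X/6-31G(d)//B3LYP-D3(BJ)/def2-SVP moves the barrier, counted from the separated molecules, by 0.1 kcal/mol: the two values count as about the same; both barriers are in electronic energy in the gas phase.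

Two levels remain, which share one functional and differ in basis set. With the basis set of the optimisation, the calculation on those geometries comes to a barrier of 7.1 kcal/mol at ωB97X-D/def2-SVP//B3LYP-D3(BJ)/def2-SVP in the gas phase, in electronic energy, above the separated molecules. Its companion is a -58.3 kcal/mol reaction energy at ωB97X-D/def2-SVP//B3LYP-D3(BJ)/def2-SVP in the gas phase, in electronic energy, between the separate, relaxed molecules of the two sides. Set against B3LYP-D3(BJ)/def2-SVP, ωB97X-D/def2-SVP//B3LYP-D3(BJ)/def2-SVP raises the barrier, counted from the separated molecules, by 1.9 kcal/mol; both barriers are in electronic energy in the gas phase. The other basis set gives a barrier of 9.4 kcal/mol at ωB97X-D/6-311+G(d,p)//B3LYP-D3(BJ)/def2-SVP in the gas phase, in electronic energy, above the separated molecules. On the same geometries the step carries a -53.5 kcal/mol reaction energy at ωB97X-D/6-311+G(d,p)//B3LYP-D3(BJ)/def2-SVP in the gas phase, in electronic energy, between the separate, relaxed molecules of the two sides. Set against B3LYP-D3(BJ)/def2-SVP, ωB97X-D/6-311+G(d,p)//B3LYP-D3(BJ)/def2-SVP raises the barrier, counted from the separated molecules, by 4.2 kcal/mol; both barriers are in electronic energy in the gas phase.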